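In the reaction `c1cncc(-[c:7]2[n:8][n:1][cH:11][n:10][n:5]2)c1.[CH:3]#[CH:4]>>c1cncc([C@@:7]23[N:8]=[N:1][C@@H:11]([N:10]=[N:5]2)[CH:4]=[CH:3]3)c1`, C7 carries a pyridine ring, C11 carries a hydrogen, and C3 and C4 carry one hydrogen each. The step drawn here, read from left to right, is a Diels-Alder reaction of an azine with an alkyne. The azine `c1cncc(-[c:7]2[n:8][n:1][cH:11][n:10][n:5]2)c1` is a tetrazine, a ring of six atoms of which four are nitrogen. Its pyridine substituent is joined through a carbon with one ring carbon between it and the pyridine nitrogen. The alkyne `[CH:3]#[CH:4]` is ethyne, and the product `c1cncc([C@:7]23[CH:3]=[CH:4][C@H:11]([N:10]=[N:5]2)[N:1]=[N:8]3)c1` is a single bicyclic molecule. In the azine, N5 and N8 are the neighbours of C7, while N1 and N10 are the neighbours of C11. Two bonds form: C7-C3 and C11-C4. No pair of atoms bonded on the left stands unbonded on the right. C3-C4 drops to a double bond. C7-N5, C7-N8, N1-C11 and N10-C11 each drop to a single bond, and N5-N10 and N8-N1 each rise to a double bond. In the product, three bridges of two atoms each join C7 to C11: N5 with N10, N8 with N1, and C3 with C4. One set of geometries, optimised at B3LYP-D3(BJ)/def2-SVP, serves both levels; all energies are electronic energies in the gas phase; by reaction energy is meant the difference between the separate, relaxed molecules of the two sides. This step's reaction energy reads -37.6 kcal/mol at B3LYP-D3(BJ)/def2-SVP and -34.1 kcal/mol at B3LYP-D3(BJ)/def2-TZVP, a shift of +3.5 kcal/mol. Within the class, over 182 counted steps, shifts run from +4.1 kcal/mol to +6.1 kcal/mol in eight cases of ten, with a median of +5.2 kcal/mol; among those counted, this step lies under that span. Given a further step of the class, add 5.2 kcal/mol to the value at B3LYP-D3(BJ)/def2-SVP, and the result estimates that step's reaction energy at B3LYP-D3(BJ)/def2-TZVP, give or take 1.1 kcal/mol, as far as that span reaches from the median; such a margin covers the move from one level to the other and says nothing of the error left at the second. This step by the rule: -37.6 kcal/mol plus 5.2 kcal/mol comes to -32.4 kcal/mol; at B3LYP-D3(BJ)/def2-TZVP the calculation gives -34.1 kcal/mol, a gap of 1.7 kcal/mol, outside the margin; if the 5.2 kcal/mol is left out, the gap comes to 3.5 kcal/mol.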